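`C/[C:1](N)=[C:9](\O)[CH:3]=[O:8]`

Let us start with the ring in which the bonds change: at the saddle point the reacting atoms C1, C9, C3 and O8 form a ring of four. We draw the reactant `C/[C:1](N)=[C:9](\O)[CH:3]=[O:8]` on the left of the board. C1 carries a methyl group and an amino group and is doubly bonded to C9; C9 carries a hydroxyl group and is joined to the aldehyde carbon C3, which is doubly bonded to O8. On the right we draw the product `C[C@@:1]1(N)[O:8][CH:3]=[C:9]1O`. The carbonyl oxygen reaches round to the other end of the chain, and C1-O8 forms. Along the chain, C9-C1 drops to a single bond, C9-C3 rises to a double bond, and C3-O8 drops to a single bond. So a chain of four atoms becomes a ring of three carbons and one oxygen, with C1 now a stereocentre that holds methyl, amino, O8 and C9.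

How high is the climb to this saddle point, and what does the closed ring cost against the open chain? Before we write any energy on the board we fix our convention: the level is B3LYP-D3(BJ)/def2-SVP in the gas phase and the energies are given in electronic energy, unless something else is named; a barrier is counted from the minimum at the reactant end of the path. For the climb the calculation gives a barrier of 49.0 kcal/mol in electronic energy above the minimum at the reactant end of the path at B3LYP-D3(BJ)/def2-SVP in the gas phase. For the ring against the chain it gives a reaction energy of 37.4 kcal/mol in electronic energy between the minima at the two ends of the path at B3LYP-D3(BJ)/def2-SVP in the gas phase.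

How much do these numbers move when we keep the structures and change the level? We begin with the same functional stripped of its correction term. There the calculation gives a barrier of 49.2 kcal/mol in electronic energy above the minimum at the reactant end of the path at B3LYP/def2-SVP//B3LYP-D3(BJ)/def2-SVP in the gas phase, and beside it a reaction energy of 37.1 kcal/mol in electronic energy between the minima at the two ends of the path at B3LYP/def2-SVP//B3LYP-D3(BJ)/def2-SVP in the gas phase. As for the shift, going from B3LYP-D3(BJ)/def2-SVP to B3LYP/def2-SVP//B3LYP-D3(BJ)/def2-SVP, in electronic energy in the gas phase, moves the barrier, counted from the minimum at the reactant end of the path, by 0.3 kcal/mol, which counts as about the same.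

Next we change functional and basis set at once. The calculation then gives a barrier of 48.4 kcal/mol in electronic energy above the minimum at the reactant end of the path at M06-2X/def2-TZVP//B3LYP-D3(BJ)/def2-SVP in the gas phase, along with a reaction energy of 30.8 kcal/mol in electronic energy between the minima at the two ends of the path at M06-2X/def2-TZVP//B3LYP-D3(BJ)/def2-SVP in the gas phase. Against our starting level, going from B3LYP-D3(BJ)/def2-SVP to M06-2X/def2-TZVP//B3LYP-D3(BJ)/def2-SVP, in electronic energy in the gas phase, moves the barrier, counted from the minimum at the reactant end of the path, by 0.5 kcal/mol, which counts as about the same.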